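In the reaction as drawn, `C[N:3]1[C:7](=[O:4])[C:6](=[O:1])[CH:5]=[C:10]1c1ccc(-c2ccoc2)cc1>>C/[N:3]=[C:10](\c1ccc(-c2ccoc2)cc1)[CH:5]=[C:6]=[O:1].[C-:7]#[O+:4]`, a methyl group sits on the ring nitrogen N3, a phenyl ring sits on the neighbouring carbon C10, and that phenyl ring carries a furan ring at its para position. The step drawn here, read from left to right, is a loss of carbon monoxide from a pyrrole-2,3-dione to an imidoylketene.

The reactant is a ring of five atoms, running N3, C7, C6, C5, C10 and closed by the bond from C10 back to N3. C7 and C6 are adjacent carbonyl carbons: C7 bears O4 and is bonded to N3, while C6 bears O1 and is bonded to C5. C5 carries one hydrogen and is joined to C10 by the one carbon-carbon double bond of the ring. No atom of the reactant bears a formal charge. Two bonds break, N3-C7 and C7-C6, and both belong to C7, so that carbon leaves the ring with O4 as its sole partner. No bond forms between atoms that are separate in the reactant. C7-O4 rises to a triple bond in the departing carbon monoxide, which is drawn with a formal negative charge on C7 and a formal positive charge on O4. The ring is gone in the organic product, `C/[N:3]=[C:10](/[CH:5]=[C:6]=[O:1])c1ccc(-c2ccoc2)cc1`, an open chain. In it N3-C10 rises to a double bond, so that N3 bears the methyl group and C10 the aryl group on an imine unit. C5-C10 drops to a single bond and C6-C5 rises to a double bond, which leaves C6 between C5 and O1 with a double bond drawn to each.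

Geometries from B3LYP-D3(BJ)/def2-SVP; on them electronic energies in the gas phase, barriers from the reactant at its lowest located minimum. -4.6 kcal/mol: by so much this step's barrier moves from B3LYP-D3(BJ)/def2-SVP, 45.7 kcal/mol, to B3LYP-D3(BJ)/def2-TZVP, 41.1 kcal/mol. Over 84 steps of the class, computed alike, that change has a median of -4.9 kcal/mol; its middle eight tenths run from -5.8 kcal/mol to -4.6 kcal/mol: this step lies at the upper edge of that span. For a next step of this class computed alike: add the class's median to the barrier at B3LYP-D3(BJ)/def2-SVP and allow for 0.9 kcal/mol: so near the sum came to the barrier at B3LYP-D3(BJ)/def2-TZVP in eight of ten or more of these steps. This step's own sum, 40.8 kcal/mol, misses its barrier at B3LYP-D3(BJ)/def2-TZVP by 0.3 kcal/mol: within the allowance.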